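What does this step do to its atoms, and how high is its barrier?

Let us read the groups off the drawing, `C[CH:2]([CH3:1])[CH:6](N)[O:8]N>>C[CH:2]([O:8]N)[CH:6](N)[CH3:1]`. A carbon-carbon bond forms, a carbon-oxygen bond forms, a carbon-carbon bond breaks and a carbon-oxygen bond breaks: this pattern the step shares with the other members of its class, steps that start from one molecule, all from two public data sets, all recomputed alike. Of a structure only the changing bonds, and which of them have an atom in common, decide on membership; 10 non-hydrogen atoms is the largest member's size.

The reactant is an open chain of three carbons with a methyl branch, and it holds no ring as drawn. C6 stands at one end of the chain and bears an amino group, the oxygen O8 and one hydrogen. O8 is the oxygen of an aminooxy group, and its nitrogen carries two hydrogens. C2 is the neighbour of C6 and bears one hydrogen and two methyl groups, one of them the labelled C1. C1 has C2 as its sole neighbour among the non-hydrogen atoms. All bonds at the reacting atoms are drawn single, and the molecule carries no formal charge.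

Two bonds break: C2-C1 breaks, and C6-O8 breaks. Two bonds form: C6-C1 forms, and C2-O8 forms. At the saddle point the reacting atoms make a ring of four atoms. In the product C2 bears the aminooxy group beside its remaining methyl group, and C6 bears C1 as a methyl group beside the amino group.

Electronic energies in the gas phase, barriers from the minimum at the reactant end of the path; both levels on geometries from B3LYP-D3(BJ)/def2-SVP. The barrier of this step: 88.2 kcal/mol at B3LYP-D3(BJ)/def2-SVP; 94.7 kcal/mol at ωB97M-V/def2-TZVP; the move, +6.5 kcal/mol. Eight of ten of the 95 steps of its class computed alike show a move between +1.5 kcal/mol and +8.1 kcal/mol, with a median of +4.9 kcal/mol: this step lies inside that span. For a next step computed alike expect the barrier at ωB97M-V/def2-TZVP within 3.4 kcal/mol of its barrier at B3LYP-D3(BJ)/def2-SVP plus the class's median: of the steps counted, eight of ten or more bear that out. This step itself: 88.2 kcal/mol at B3LYP-D3(BJ)/def2-SVP against 94.7 kcal/mol at ωB97M-V/def2-TZVP, 6.5 kcal/mol apart; with the median added 93.1 kcal/mol, 1.6 kcal/mol apart: within the allowance. This step is itself among the 95 steps counted.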